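How high is the barrier when this bridged ester gives up its alkyne, and what should I allow for on a next step of the same class?

Begin with the groups on the reacting atoms, which you can read straight from the reaction as drawn: `COC(=O)[C:4]1=[C:7](c2c(F)c(F)c(F)c(F)c2F)[C@H:2]2O[C@@H:1]1[CH:5]=[CH:9]2>>COC(=O)[C:4]#[C:7]c1c(F)c(F)c(F)c(F)c1F.o1[cH:2][cH:9][cH:5][cH:1]1`. As drawn, from left to right, this step is a retro-Diels-Alder loss of an alkyne from a 7-oxanorbornadiene to a furan.

The reactant is a bicycle with two carbon-carbon double bonds and an oxygen bridge. That oxygen links C1 and C2, the two bridgehead carbons, and each of these bears one hydrogen. Bonded to C1 is C4, which carries the methyl ester group through its carbonyl carbon. Bonded to C2 is C7, which carries the pentafluorophenyl ring, with fluorine on all five free ring positions. C4 and C7 are joined by a double bond, and this pair forms one carbon link between C1 and C2. C5 and C9 form the second link, also through a double bond: C5 is bonded to C1, C9 is bonded to C2, and each of the two bears one hydrogen.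

Now take the bonds. Two bonds break: C2-C7 and C1-C4. These are the two single bonds that tie the substituted pair of carbons to the bridgeheads. The oxygen keeps its bonds to C1 and C2. C4-C7 rises to a triple bond, with the ester group on C4 and the pentafluorophenyl ring on C7. In the other fragment, C2-C9 rises to a double bond, C5-C1 rises to a double bond, and C9-C5 drops to a single bond. The oxygen now stands between C1 and C2 in a five-membered furan ring, and each of these two carbons keeps its hydrogen.

Both barriers are electronic energies in the gas phase, counted from the reactant at its lowest located minimum, on geometries from B3LYP-D3(BJ)/def2-SVP. 38.1 kcal/mol at M06-2X/def2-TZVP, 42.4 kcal/mol at ωB97M-V/def2-TZVP: this step's barrier moves by +4.3 kcal/mol between the two. Of its class 193 steps are computed alike: for them that move has a median of +3.8 kcal/mol, and eight of ten lie between +3.3 kcal/mol and +4.4 kcal/mol: this step lies inside that span. In eight of ten or more of these steps the class's median, added to the barrier at M06-2X/def2-TZVP, gave the barrier at ωB97M-V/def2-TZVP to within 0.6 kcal/mol: on a next step of the class computed alike allow for that much. For this step too the sum came within the allowance: 41.9 kcal/mol, 0.5 kcal/mol from its barrier at ωB97M-V/def2-TZVP; without the median added the miss is 4.3 kcal/mol; this step is itself among the 193 steps counted.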